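Note to self, the groups on the reacting atoms in `C[C:2]#[N+:9][C-:8](c1cccc(Cl)c1)[CH:4]=[CH2:7]>>C[C:2]1=[N:9][C:8](c2cccc(Cl)c2)=[CH:4][CH2:7]1`: C2 carries a methyl group, C7 is a methylene end, C4 carries one hydrogen and links C7 to C8, and C8 bears a phenyl ring with chlorine meta to its point of attachment. As drawn, from left to right, this step is a 1,5-electrocyclisation of a C-vinyl nitrile ylide.

The left-hand molecule is an open chain with two formal charges. N9 has the plus charge and is joined to C2 by a triple bond. C8, its other neighbour, has the minus charge and carries the vinyl group, whose two carbons are C4 and C7, joined by a double bond. The right-hand molecule is a neutral five-membered ring of one nitrogen and four carbons. C2-C7 forms as the new carbon-carbon single bond, and it closes this ring by joining the nitrile carbon to the methylene end. No connection between two atoms is gone outright on the product side; what is gone is bond multiplicity. C4-C7 drops to a single bond. C8-C4 rises to a double bond. C2-N9, triple on the left, is drawn double on the right. On the right, C7 is the one ring atom with no double bond.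

The energies are electronic, in the gas phase; each reaction energy is taken between the reactant and the product, each at its lowest located minimum; the geometries come from B3LYP-D3(BJ)/def2-SVP and stay the same at both levels. From B3LYP-D3(BJ)/def2-SVP to ωB97M-V/def2-TZVP this step's reaction energy goes from -42.9 kcal/mol to -52.2 kcal/mol; the shift is -9.3 kcal/mol. Within the class, over 99 counted steps, the median shift is -8.9 kcal/mol and eight of ten fall between -9.8 kcal/mol and -7.5 kcal/mol; this step, one of those counted, lies inside that span. As to a further step of the class, its reaction energy at B3LYP-D3(BJ)/def2-SVP less 8.9 kcal/mol stands for the one at ωB97M-V/def2-TZVP, give or take 1.4 kcal/mol (how far that span reaches from its median); the margin tells how well the one level can stand in for the other in this class, not how accurate either is. Worked on this step, -42.9 kcal/mol less 8.9 kcal/mol makes -51.8 kcal/mol; the calculation at ωB97M-V/def2-TZVP has -52.2 kcal/mol, 0.4 kcal/mol away, inside the margin.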